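Here is today's step, and keep it in front of you: `CC(=O)/[CH:2]=[N+:7](/C)[O-:6].NC(=O)[CH:1]=[CH2:3]>>CC(=O)[C@H:2]1[N:7](C)[O:6][C@H:1](C(N)=O)[CH2:3]1`. Which groups sit on the reacting atoms? On the left you have a nitrone. Its carbon, C2, carries one hydrogen and an acetyl group, and it is doubly bonded to N7. N7 carries a methyl group and O6, with a formal positive charge on N7 and a formal negative charge on O6. You can read C2, N7 and O6 as a chain of three atoms, with a carbon at one end and an oxygen at the other. The second partner is acrylamide. Its double bond is C3-C1: C3 is a plain methylene end, and C1 carries one hydrogen and the amide group.

What do the two partners make of each other? Look at the right-hand side. C3 is now attached to C2, and C1 is attached to O6. The amide group therefore stands on the carbon next to the ring oxygen, and the acetyl group stands on the carbon next to the ring nitrogen. Count round the product: C2, N7, O6, C1, C3 and back to C2. That is a ring of five atoms, an isoxazolidine. What has become of the double bonds? C2-N7 and C3-C1 are both drawn single on the right, and the N7-O6 bond is drawn single on both sides of the arrow. The formal charges are gone from the drawing as well. C2 and C1 are now stereocentres, each with four different groups. The acetyl and amide groups come through the reaction as drawn, with none of their own bonds changing.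

And the saddle point between the two sides? It is endo, and at it the reacting atoms form a ring of five atoms. How high does it stand?

No structure was relaxed in a solvent: each number there rests on single points at the gas-phase geometries and is set against the gas phase; energies are electronic, at B3LYP-D3(BJ)/def2-SVP, the barrier counted from the complex of the two partners; 0.5 kcal/mol or less counts as about the same. For this endo saddle point the calculation gives a barrier of 14.4 kcal/mol in the gas phase. In the conductor-like model acetonitrile raises the barrier by 0.7 kcal/mol and toluene raises it by 0.4 kcal/mol: the second counts as about the same as in the gas phase. In SMD acetonitrile raises the barrier by 0.5 kcal/mol and toluene raises it by 0.4 kcal/mol: both count as about the same as in the gas phase. For each solvent the two continuum models, the conductor-like one and SMD, give barriers within 0.5 kcal/mol of each other. Charges are IAO charges. The labelled atoms are C1 and C3 of the alkene and C2, N7 and O6 of the nitrone: C2-C3 and O6-C1 form, and C2-N7 and C3-C1 each drop to a single bond. The labelled atoms bear 0.29 e less charge, whatever its sign, at the transition state than at the reactant end of the path. Of every 100 steps computed alike whose labelled atoms bear over 0.10 e less charge, signs aside, at the transition state, acetonitrile in the conductor-like model lowers the barrier in 31, leaves it about the same in 36 and raises it in 33: this step is one of the 33 with the higher barrier; in SMD acetonitrile leaves this step's barrier about the same.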